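What would somebody think who sees only `[H]/[N:1]=[CH:4]\C` beside `C[CH:5]1O[CH:3]1[CH3:8]`, and `[CH2:8]=[CH:3]O[CH:5](C)[CH:4](C)[NH2:1]` as the product? The forecaster pictured a transfer of a hydrogen and a carbon fragment to the imine within a cycle of six reacting atoms. The forecaster reasoned that giving up a carbon-carbon bond and a carbon-hydrogen bond in one motion would demand a lot of energy. It reasoned that opening the small ring, making the nitrogen-hydrogen bond and making the vinyl ether would only partly pay for that. The forecaster thought that the methyl groups on C4 and C5 would stabilise whatever character develops at those carbons somewhat, and it thought that the ring oxygen would help C3 take up the double bond. On the barrier the forecaster concluded that none of this would make the step easy. For the geometry the forecaster argued that the two changing carbon-carbon bonds are of one type and that a cyclic arrangement should treat them evenly. Both distances were expected to be long and balanced against each other. The forecaster judged that the strong bonds would be neither kept nor finished at the saddle point, and it concluded that the transition state should be central.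

What do the drawn structures themselves say, with the labels in place? The whole step reads `[H]/[N:1]=[CH:4]\C.C[CH:5]1O[CH:3]1[CH3:8]>>C[CH:4]([NH2:1])[CH:5](C)O[CH:3]=[CH2:8]`. In the reactants C3 and C5 are the two carbons of a three-membered ring with oxygen, C8 is the methyl carbon on C3, and H8 is one of its hydrogens. N1 and C4 are joined by the double bond of the imine. In the product, C5-C4 forms and H8-N1 forms, while C3-C5 breaks and C8-H8 breaks. C3-C8 rises to a double bond, and C4-N1 drops to a single bond. The oxygen stays bonded to both C3 and C5, so the ring opens at its carbon-carbon side and an ether remains. Before any figure is trusted, a sceptic asks where it comes from and what kind it is.

The RGD1 data set reports no path followed from this saddle point at a DFT level; it assigned the saddle point to this reaction with a trained classifier. The saddle point and the energies are the set's: electronic energies at B3LYP-D3/TZVP in the gas phase, each side as the set optimised it, each molecule on its own. Ours, at B3LYP-D3(BJ)/def2-SVP on the set's geometries, are the bond orders (Wiberg, IAO basis) and the IAO charges.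

What has to be known about the geometry? The distance between the two molecules comes up to begin with, and the optimised saddle point has C5-C4 at 2.46 Å at the transition state. On that distance, the forecast of 2.20 Å for C5-C4 was 0.26 Å too short. How stretched is the ring bond there? The same structure shows C3-C5 at 1.75 Å. The forecast of 2.15 Å for C3-C5 was 0.40 Å too long.

Where does the hydrogen stand between its two partners? The saddle point places H8-N1 at 1.11 Å and C8-H8 at 1.72 Å. Lengths of unlike bonds are awkward to set side by side, and the bond orders give a common measure. For the two bonds to hydrogen, H8-N1 has made 75% of its change in bond order, and C8-H8 has made 79% of its change in bond order. For the two carbon-carbon bonds, C5-C4 has made 28% of its change in bond order, and C3-C5 has made 41% of its change in bond order. Comparing the hydrogen with the new carbon-carbon bond, at the transition state, C5-C4 is less advanced than H8-N1. Against the ring bond, at the transition state, C8-H8 is further along than C3-C5. What of the two bonds that only change their order? The analysis finds C3-C8 with a bond order of 1.38 at the transition state and C4-N1 with a bond order of 1.45.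

Four shares spread this widely leave the question of where the saddle point stands as a whole. The answer rests on the mean: on average the four forming and breaking bonds stand at 56% of their change in bond order. As to its position, the blind forecast that the transition state would be central holds: this is a central transition state.

What remains is the energy, and three quantities describe it. Is the product side worth reaching? The data set has a reaction energy that comes to -22.0 kcal/mol. How high is the way back? It comes with a reverse barrier of 77.7 kcal/mol above the product. And how high is the forward climb? The saddle point stands at a barrier above the separate reactants that comes to 55.8 kcal/mol. Regarding this height, the blind forecast of 46.0 kcal/mol for the barrier was 9.8 kcal/mol too low.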